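`c1ccc([C:5]#[N+:8][N-:2][C:7](c2ccco2)=[CH2:4])cc1`

Notes to self: what "the barrier" means for this ring closure.

Start with the left side. C5 carries the phenyl ring and is drawn triple-bonded to N8, which bears the formal plus charge. N2, next along the chain, bears the formal minus charge. C7 carries the furan ring, attached through the carbon next to its oxygen, and is double-bonded to C4, a methylene end. The chain of reacting atoms runs C5, N8, N2, C7, C4.

The reaction as drawn: `c1ccc([C:5]#[N+:8][N-:2][C:7](c2ccco2)=[CH2:4])cc1>>c1ccc([C:5]2=[N:8][N:2]=[C:7](c3ccco3)[CH2:4]2)cc1`

As drawn, from left to right, this step is a 1,5-electrocyclisation of an N-vinyl nitrile imine.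

C5-C4 is the new bond, and it joins the two ends of the chain. C7-C4 drops to a single bond, and N2-C7 rises to a double bond. C5-N8 is drawn triple on the left and double on the right. The right side shows no formal charges.

Things to pin down: how high is the saddle point, how far does that number move from one kind of energy to the next, and from which minimum is it counted?

What follows is electronic energy at ωB97M-V/def2-TZVP on geometries from B3LYP-D3(BJ)/def2-SVP in the gas phase wherever nothing else is named, with each barrier counted from the reactant at its lowest located minimum. The plain climb comes out as a barrier in electronic energy above the reactant at its lowest located minimum at ωB97M-V/def2-TZVP//B3LYP-D3(BJ)/def2-SVP in the gas phase that comes to 13.3 kcal/mol.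

Now the ladder of energy kinds. With zero-point energy added, the calculation has a barrier in electronic energy with zero-point energy above the reactant at its lowest located minimum at ωB97M-V/def2-TZVP//B3LYP-D3(BJ)/def2-SVP in the gas phase that comes to 12.6 kcal/mol. Going from electronic energy to electronic energy with zero-point energy at B3LYP-D3(BJ)/def2-SVP in the gas phase moves the barrier, counted from the reactant at its lowest located minimum, by 0.7 kcal/mol, which counts as about the same.

The enthalpy of activation is the enthalpy difference between the saddle point and the reactant: the electronic energy gap with zero-point and thermal heat terms included. For this step, enthalpy gives a barrier in enthalpy above the reactant at its lowest located minimum at ωB97M-V/def2-TZVP//B3LYP-D3(BJ)/def2-SVP in the gas phase that comes to 12.0 kcal/mol. Going from electronic energy to enthalpy at B3LYP-D3(BJ)/def2-SVP in the gas phase lowers the barrier, counted from the reactant at its lowest located minimum, by 1.3 kcal/mol.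

Free energy is the next rung, where the harmonic treatment yields a barrier in free energy (harmonic, 1 atm) above the reactant at its lowest located minimum at ωB97M-V/def2-TZVP//B3LYP-D3(BJ)/def2-SVP in the gas phase that comes to 14.2 kcal/mol. Going from electronic energy to free energy (harmonic, 1 atm) at B3LYP-D3(BJ)/def2-SVP in the gas phase moves the barrier, counted from the reactant at its lowest located minimum, by 0.9 kcal/mol, which counts as about the same. The molar standard state brings a barrier in free energy (harmonic, 1 M) above the reactant at its lowest located minimum at ωB97M-V/def2-TZVP//B3LYP-D3(BJ)/def2-SVP in the gas phase that comes to 14.2 kcal/mol. Treating the low modes separately yields a barrier in free energy (low modes after Grimme, 1 atm) above the reactant at its lowest located minimum at ωB97M-V/def2-TZVP//B3LYP-D3(BJ)/def2-SVP in the gas phase that comes to 13.6 kcal/mol. With the molar standard state as well, the step has a barrier in free energy (low modes after Grimme, 1 M) above the reactant at its lowest located minimum at ωB97M-V/def2-TZVP//B3LYP-D3(BJ)/def2-SVP in the gas phase that comes to 13.6 kcal/mol.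

Now the zero of the count. One molecule goes in here, so there are no two partners to separate. The minimum at the reactant end of the path is a starting point of its own, and the count from there is a barrier in electronic energy above the minimum at the reactant end of the path at ωB97M-V/def2-TZVP//B3LYP-D3(BJ)/def2-SVP in the gas phase that comes to 13.3 kcal/mol.

Where does the step lead?

The closure has a reaction energy in electronic energy between the minima at the two ends of the path at ωB97M-V/def2-TZVP//B3LYP-D3(BJ)/def2-SVP in the gas phase that comes to -51.4 kcal/mol.

The step also shows a reaction energy in electronic energy between the minima at the two ends of the path at B3LYP-D3(BJ)/def2-SVP in the gas phase that comes to -41.3 kcal/mol.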